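On seeing the two drawings, the forecaster thought of a shift of a carbon group from carbon to oxygen. Let us put the structures on the board ourselves before we retell the rest. The reactant is `C=[C:9](O)[CH:3](O)[C:4](N)=[O:2]` and the product is `C=[C:9](O)[O:2]/[C:4](N)=[CH:3]/O`. In the reactant C9 is bonded to C3, and C3 is bonded to C4, which carries a double bond to O2. In the product C9 is bonded to O2. So C9-O2 forms and C3-C9 breaks. C3-C4 rises to a double bond, and C4-O2 drops to a single bond. The four reacting atoms, C9, C3, C4 and O2, form a ring of four at the saddle point.

Now the reasoning from the structures alone. The forecaster reasoned that a four-membered cyclic arrangement would be geometrically awkward and electronically disfavoured for a shift made in one event. It expected poor overlap between C9 and the oxygen lone pair, and it expected the amide to give up its delocalisation at the saddle point. The forecaster argued that loosening C3-C9 would put negative charge on the C3, C4, O2 fragment, where it could spread out. It thought that the hydroxyl on C9 and the neighbouring double bond would take up the positive charge. The forecaster concluded that this charge separation should bring the barrier down from that of an unassisted carbon shift. The forecaster judged the two sides to be close in energy, with the product expected to sit slightly above. With no push from the energetics, it reasoned that the saddle point should be central, and that both reacting bonds would be stretched by equal amounts beyond their normal single-bond lengths.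

We turn to the geometry of the saddle point, where the calculation gives lengths of 1.63 Å for C9-O2 and 1.96 Å for C3-C9 at the transition state. A word on terms: by bond order is meant the Wiberg bond order in the IAO basis, by charge the IAO charge, at B3LYP-D3(BJ)/def2-SVP on the data set's geometries. On how far each bond has come: C9-O2 has made 60% of its change in bond order at the transition state, and C3-C9 has made 53% of its change in bond order. The calculation also gives a synchronicity of 0.94 at the transition state. For the charges we find 0.36 e on C9 at the transition state and -0.37 e on O2.

Now we need energies, and a convention for them: energies are given in electronic energy at B3LYP-D3/TZVP in the gas phase, unless something else is named, and a barrier is counted from the reactant as the data set optimised it on its own. The energies are the RGD1 data set's own, at B3LYP-D3/TZVP; the set assigned the saddle point to this reaction with a trained classifier and reports no path followed from it at a DFT level; bond orders and charges are ours, at B3LYP-D3(BJ)/def2-SVP on the data set's geometries. For the climb the calculation gives a barrier of 85.0 kcal/mol in electronic energy at B3LYP-D3/TZVP in the gas phase (above the reactant as the data set optimised it on its own). Between the two sides it gives a reaction energy of 38.7 kcal/mol in electronic energy at B3LYP-D3/TZVP in the gas phase (between the molecules of the two sides, each as the data set optimised it on its own). At this level the calculation puts the product further above the reactant than was forecast. For the way back it gives a reverse barrier of 46.3 kcal/mol in electronic energy at B3LYP-D3/TZVP in the gas phase (above the product as the data set optimised it on its own).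

We go through the guesses one at a time. On the height: the blind forecast of 48.0 kcal/mol for the barrier in electronic energy at B3LYP-D3/TZVP in the gas phase (above the reactant as the data set optimised it on its own) came out 37.0 kcal/mol too low. On the forming bond: the blind forecast of 1.95 Å for C9-O2 at the transition state came out 0.32 Å too long. On the breaking bond: the forecast of 2.10 Å for C3-C9 came out 0.14 Å too long, which counts as a hit. On the look of the saddle point: the blind forecast that the transition state would be central holds: this is a central transition state.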